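`C[C@:2]1(C2CCC2)[CH:7]=[CH:4][CH2:8][S:6]1(=O)=O`

Notes on this sulfone. C2 is the busy end: it carries a methyl group and a cyclobutyl group, and inside the ring it is bonded to S6 and to C7. C8, on the other side of S6, is a plain methylene bonded to C4. C7 and C4 share the ring's double bond, and S6 carries two oxygens. Counting round gives C2, C7, C4, C8 and S6, a five-membered ring. The two carbons on sulfur are quite different: one bears no hydrogen, the other bears two.

The step as drawn: `C[C@:2]1(C2CCC2)[CH:7]=[CH:4][CH2:8][S:6]1(=O)=O>>C/[C:2](C1CCC1)=[CH:7]/[CH:4]=[CH2:8].O=[S:6]=O`.

As drawn, from left to right, this step is a cheletropic loss of sulfur dioxide from a 3-sulfolene to a diene.

Reading across the arrow, C2-S6 and C8-S6 break, two bonds in all. C2-C7 and C4-C8 rise to double bonds, and C7-C4 drops to a single bond. S6 leaves with its two oxygens as a separate molecule. The methyl and cyclobutyl groups stay on C2, and the cyclobutyl ring itself takes no part in the list of changes.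

Now for what a forecaster who saw only the structures expected. The forecaster reasoned that both bonds to sulfur would break through one transition state, with no intermediate on the way. That would make the path a single stage. The forecaster argued that the substituents would decide which bond gives way first. C2-S6 should be longer and weaker than C8-S6, given the fully substituted carbon at C2. Radical or allylic character should also be better supported at the branched C2 than at the methylene C8. The forecaster concluded that C2-S6 would stretch ahead of C8-S6. The forecaster pictured a long C2-S6 distance at the transition state and a C8-S6 bond still comparatively intact. The whole change should be electronically uphill. An uphill path with uneven bond breaking should have a transition state neither very early nor very late. The forecaster judged the transition state to be central. Alkyl substitution at C2 should lower the barrier somewhat by weakening that bond. The forecaster inferred a definite figure for the barrier from all this.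

Now the path, walked from the reactant end towards the product end. Unless something else is named, an energy here is an electronic energy at B3LYP-D3(BJ)/def2-SVP in the gas phase, and a barrier is counted from the minimum at the reactant end of the path. Bond orders are Wiberg bond orders in the IAO basis. The things to watch are the lengths and orders of the two bonds to S6, along with the energy. Here is S6 with its two carbons at one point of the climb: 49% into the stretch of the path in which the bonds change, the electronic energy at B3LYP-D3(BJ)/def2-SVP in the gas phase stands at 21.5 kcal/mol above the minimum at the reactant end of the path; C2-S6 is 2.44 Å long (bond order 0.28), C8-S6 is 2.23 Å long (0.40).

Where does the transition state lie? The transition state lies at 52% of the stretch of the path in which the bonds change. The blind forecast that the transition state would be central holds: judged by how far the bond changes have come, the transition state is central.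

How high is that saddle? The calculation places it at a barrier of 21.5 kcal/mol in electronic energy above the minimum at the reactant end of the path at B3LYP-D3(BJ)/def2-SVP in the gas phase. Beside it stands a barrier of 35.8 kcal/mol in electronic energy above the minimum at the reactant end of the path at ωB97M-V/def2-TZVP//B3LYP-D3(BJ)/def2-SVP in the gas phase. For the height, the blind forecast of 31.0 kcal/mol for the barrier in electronic energy above the minimum at the reactant end of the path at B3LYP-D3(BJ)/def2-SVP in the gas phase lies 9.5 kcal/mol over the calculated value.

Do the two bonds to S6 move together or one after the other? C2-S6 is half changed at 41% of the stretch of the path in which the bonds change; C8-S6 is half changed at 51% of that stretch. As to the sequence, the blind forecast that C2-S6 would change before C8-S6 along the path has the numbers leaning in its favour: they put C2-S6 ahead, though not by enough on every measure for a firm call. The forecast that the path would run in one stage holds: along the path the bonds change in one stage.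

What remains to look at is the far side of the saddle, with S6 and its two carbons once again: 75% into the stretch of the path in which the bonds change, the electronic energy at B3LYP-D3(BJ)/def2-SVP in the gas phase stands at 17.1 kcal/mol above the minimum at the reactant end of the path; C2-S6 is 2.66 Å long (bond order 0.10), C8-S6 is 2.59 Å long (0.14). The point at 75% of that stretch is not the path's end: its energy stands 15.9 kcal/mol above the minimum at the product end of the path. The calculation gives a reaction energy of 1.2 kcal/mol in electronic energy between the minima at the two ends of the path at B3LYP-D3(BJ)/def2-SVP in the gas phase. This step's reaction energy is better taken from ωB97M-V/def2-TZVP, which on the same geometries gives +13.1 kcal/mol.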